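`C[C:7]([N+](=O)[O-])=[CH2:4].Fc1cc(F)cc([C:10](=[O:1])[O:2][OH:3])c1>>C[C@:7]1([N+](=O)[O-])[CH2:4][O:3]1.Fc1cc(F)cc([C:10]([OH:1])=[O:2])c1`

`C[C:7](C(F)F)=[CH2:4].Fc1cc(F)cc([C:10](=[O:1])[O:2][OH:3])c1>>C[C@:7]1(C(F)F)[CH2:4][O:3]1.Fc1cc(F)cc([C:10]([OH:1])=[O:2])c1`

One class holds both reactions shown: taken from left to right as drawn, either one is an epoxidation of an alkene by a peracid (the Prilezhaev reaction).

One group separates the nitro member from the difluoromethyl member: the group on C7. Everything else a chemist would weigh out for these two reactions is common to both, so the account of the bonds can be given once.

On the left-hand side of each reaction stand an alkene and a peracid. The alkene has a methylene end, C4, joined by a double bond to C7, and C7 also carries a methyl group. The peracid has a difluorinated aromatic ring bearing C10, and C10 holds O1 by a double bond and O2 by a single bond, with O3 and then H3 strung on beyond O2.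

On the right-hand side stand an epoxide and a carboxylic acid. The epoxide is a three-membered ring.

The right-hand side has three bonds that the left-hand side lacks: C4-O3, C7-O3 and H3-O1. Two bonds of the left-hand side are gone: O3-H3 and O3-O2. C4-C7 drops to a single bond, C10-O1 drops to a single bond, and O2-C10 rises to a double bond.

In the nitro member, the nitrogen of the nitro group is bonded straight to C7; in the difluoromethyl member, the carbon of the difluoromethyl group is. The changed group therefore sits on an atom whose bonds change: on an alkene carbon on the left-hand side, on a ring carbon on the right-hand side. C7 separates it from C4 on both sides, and from O3 on the right-hand side.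

Lower means further towards the negative; at 1.0 kcal/mol or less apart, two reaction energies are too close to call; the structures of reactants and products were optimised once, at B3LYP-D3(BJ)/def2-SVP, and both levels use them; the four reaction energies are electronic energies, computed for the gas phase; either member's reaction energy is a difference between the separate, relaxed molecules of the two sides: right-hand side less left-hand side.

For the reaction energy at B3LYP-D3(BJ)/def2-SVP the calculation returns -48.7 kcal/mol for the nitro member and -50.1 kcal/mol for the difluoromethyl member; the two differ by 1.4 kcal/mol, with the difluoromethyl member the lower.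

At B3LYP-D3(BJ)/def2-TZVP the nitro member shows a reaction energy of -45.6 kcal/mol, the difluoromethyl member one of -46.8 kcal/mol: the difluoromethyl member is lower in reaction energy by 1.2 kcal/mol.

Subtracting the nitro member's reaction energy from the difluoromethyl member's gives the energy of a formal exchange: the difluoromethyl member's reaction forwards, the nitro member's backwards.

The shifts from B3LYP-D3(BJ)/def2-SVP to B3LYP-D3(BJ)/def2-TZVP are +3.1 kcal/mol (the nitro member) and +3.3 kcal/mol (the difluoromethyl member); the difference was -1.4 kcal/mol and becomes -1.2 kcal/mol: a change of 0.2 kcal/mol.

In this class, where 756 pairs of 492 reactions are counted, signs aside, the median is 2.8 kcal/mol for a reaction energy's shift and 0.2 kcal/mol for a difference's change, and 0.5 kcal/mol bounds the change in eight pairs out of ten; for the 418 pairs that can be ranked at B3LYP-D3(BJ)/def2-SVP, the ranking at B3LYP-D3(BJ)/def2-TZVP is the same in 401, reversed in none and too close to call in 17; this pair is one of the pairs counted for the class.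

Given a further pair from this class, carry the difference at B3LYP-D3(BJ)/def2-SVP over unchanged; eight times out of ten the difference at B3LYP-D3(BJ)/def2-TZVP lies within 0.5 kcal/mol of that; the lower member stays the lower in 401 of 418 pairs that can be ranked; a difference changes by 0.2 kcal/mol in the median, a reaction energy on its own shifts by 2.8 kcal/mol: at least twice as much; the accuracy of either level is not what these counts test.

The rule, applied to this pair, misses by 0.2 kcal/mol, within the 0.5 kcal/mol allowed; the ranking is the same both times: the difluoromethyl member lies lower at B3LYP-D3(BJ)/def2-SVP and at B3LYP-D3(BJ)/def2-TZVP.

How often such an estimate holds was counted on some computed cases of the class; for further cases it may hold less often.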